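In `C1CC([C:9](/[CH:2]=[CH:6]\[CH:7]=[CH2:3])=[CH:1]/[CH:8]=[CH2:10])C1>>C1CC([C:9]2=[CH:2]/[CH:6]=[CH:7]\[CH2:3][CH2:10]/[CH:8]=[CH:1]\2)C1`, the only substituent on the carbon chain is a cyclobutyl group, and it stands on C9. The backbone of the open chain runs from C3 through C7, C6, C2, C9, C1 and C8 to C10, with four carbon-carbon double bonds alternating with single bonds along it. C3 and C10, the two atoms that must join, are methylene ends and bear no substituent. C9 is an interior atom of the chain: C1 and C8 separate it from C10, while C2, C6 and C7 separate it from C3. As drawn, C3-C10 forms and closes a ring of eight carbon atoms. C3-C7, C6-C2, C9-C1 and C8-C10 each drop to a single bond. C7-C6, C2-C9 and C1-C8 each rise to a double bond. The cyclobutyl group stands on C9 on both sides of the arrow, with its own four-membered ring drawn alike.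

As drawn, from left to right, this step is an 8 pi electrocyclic ring closure of an octatetraene. The barrier is counted from the lowest conformer of the tetraene; the reactant end of the computed path is a coiled form of the chain that lies above that conformer, so a height counted from that end is smaller and is not the barrier of the reaction.

The saddle point and the minima on both sides were optimised at B3LYP-D3(BJ)/def2-SVP in gas phase; each further level named below is a single point on those geometries. How high is the barrier at the geometry's own level, and what do the other levels give for this one saddle point? What reaction energy belongs to each level? By how much does each barrier differ from the one at the geometry's own level?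

What follows is electronic energy at B3LYP-D3(BJ)/def2-SVP in the gas phase, with each barrier counted from the reactant at its lowest located minimum, wherever nothing else is named. For this step the calculation finds a barrier that comes to 12.9 kcal/mol above the reactant at its lowest located minimum, in electronic energy at B3LYP-D3(BJ)/def2-SVP in the gas phase. The single points open with a barrier that comes to 15.2 kcal/mol above the reactant at its lowest located minimum, in electronic energy at B3LYP/6-31G(d)//B3LYP-D3(BJ)/def2-SVP in the gas phase. Next in the series stands a barrier that comes to 12.7 kcal/mol above the reactant at its lowest located minimum, in electronic energy at B3LYP-D3(BJ)/6-31G(d)//B3LYP-D3(BJ)/def2-SVP in the gas phase. A change of basis set brings a barrier that comes to 14.4 kcal/mol above the reactant at its lowest located minimum, in electronic energy at B3LYP-D3(BJ)/def2-TZVP//B3LYP-D3(BJ)/def2-SVP in the gas phase. A change of functional on that basis set brings a barrier that comes to 17.7 kcal/mol above the reactant at its lowest located minimum, in electronic energy at ωB97X-D/def2-TZVP//B3LYP-D3(BJ)/def2-SVP in the gas phase.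

Now the product, the eight-membered ring, set against the open chain. The geometry's own level assigns a -14.2 kcal/mol reaction energy between the reactant and the product, each at its lowest located minimum, in electronic energy at B3LYP-D3(BJ)/def2-SVP in the gas phase. The single points, in the same order, open with a -12.1 kcal/mol reaction energy between the reactant and the product, each at its lowest located minimum, in electronic energy at B3LYP/6-31G(d)//B3LYP-D3(BJ)/def2-SVP in the gas phase. Next comes a -13.9 kcal/mol reaction energy between the reactant and the product, each at its lowest located minimum, in electronic energy at B3LYP-D3(BJ)/6-31G(d)//B3LYP-D3(BJ)/def2-SVP in the gas phase. The change of basis set brings a -10.4 kcal/mol reaction energy between the reactant and the product, each at its lowest located minimum, in electronic energy at B3LYP-D3(BJ)/def2-TZVP//B3LYP-D3(BJ)/def2-SVP in the gas phase. The series closes with a -15.3 kcal/mol reaction energy between the reactant and the product, each at its lowest located minimum, in electronic energy at ωB97X-D/def2-TZVP//B3LYP-D3(BJ)/def2-SVP in the gas phase.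

The barriers can now be set against the geometry's own level, one level at a time and in the order used above. To begin, with B3LYP-D3(BJ)/def2-SVP as the reference, B3LYP/6-31G(d)//B3LYP-D3(BJ)/def2-SVP gives a barrier, counted from the reactant at its lowest located minimum, that is 2.3 kcal/mol higher, in electronic energy in the gas phase. Next in the series, with B3LYP-D3(BJ)/def2-SVP as the reference, B3LYP-D3(BJ)/6-31G(d)//B3LYP-D3(BJ)/def2-SVP moves the barrier, counted from the reactant at its lowest located minimum, by no more than 0.2 kcal/mol, in electronic energy in the gas phase: the two values count as about the same. With the change of basis set, with B3LYP-D3(BJ)/def2-SVP as the reference, B3LYP-D3(BJ)/def2-TZVP//B3LYP-D3(BJ)/def2-SVP gives a barrier, counted from the reactant at its lowest located minimum, that is 1.5 kcal/mol higher, in electronic energy in the gas phase. At the close of the series, with B3LYP-D3(BJ)/def2-SVP as the reference, ωB97X-D/def2-TZVP//B3LYP-D3(BJ)/def2-SVP gives a barrier, counted from the reactant at its lowest located minimum, that is 4.8 kcal/mol higher, in electronic energy in the gas phase.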